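Exam question: in `CC[CH2:4][C:2](=O)[N:7]=[N+:3]=[N-:5]>>CC[CH2:4][N:7]=[C:2]=O.[N:3]#[N:5]`, which bonds have to be made and broken, and what stands on each side? As drawn, from left to right, this step is a Curtius rearrangement. One bond has to be made, C4-N7, and two have to be broken, C4-C2 and N7-N3. The left side holds one molecule, butanoyl azide. Its reacting carbons are C4, a methylene carbon bearing an ethyl group, and C2, the carbonyl carbon, which is bonded to C4 and to N7. The azide group is the chain of N7, N3 and N5, drawn with a formal positive charge on N3 and a formal negative charge on N5. The right side holds two molecules. One is propyl isocyanate, in which N7 stands between C4 and C2. The other is dinitrogen, made up of N3 and N5. C2-N7 rises to a double bond, and N3-N5 rises to a triple bond. Neither product carries a formal charge. The class is one in which one molecule becomes two; both reaction energies are differences between the separate, relaxed molecules of the two sides, product side less reactant side; the geometries, the harmonic frequencies and the energies all come from one level, B3LYP-D3(BJ)/def2-SVP in the gas phase; 298.15 K, every species an ideal gas at 1 atm. A correction of -12.4 kcal/mol leads from this step's reaction energy of -43.4 kcal/mol in electronic energy to -55.8 kcal/mol in free energy. By itself the entropy term is -11.1 kcal/mol: each of the two products has translation and rotation of its own, where the one reactant had a single share; beside the entropy term stands -1.3 kcal/mol of zero-point energy and thermal enthalpy. Across all classes, over 8,144 computed steps in which one molecule becomes two (none larger than 24 non-hydrogen atoms), the median correction is -15.1 kcal/mol, four in five from -17.1 kcal/mol to -13.3 kcal/mol; so a step of no known class is estimated by its electronic reaction energy less 15.1 kcal/mol, with 2.0 kcal/mol as the margin. The margin is too narrow for some kinds of splitting, though, which take off about 18 kcal/mol. Set apart as this class, 224 counted steps show a median correction of -12.7 kcal/mol, with -13.3 kcal/mol to -12.0 kcal/mol for four in five; this step's own correction lies inside that range. For a further step of the class: take 12.7 kcal/mol off its electronic reaction energy to obtain the one in free energy; margin 0.7 kcal/mol, that range's farthest reach from its median; what the margin covers is the correction's spread, not the error of a reaction energy. On this step the coarser rule gives -58.5 kcal/mol against -55.8 kcal/mol computed: 2.7 kcal/mol apart, outside the coarser rule's margin of 2.0 kcal/mol. With the class's median instead, -43.4 kcal/mol less 12.7 kcal/mol makes -56.1 kcal/mol, 0.3 kcal/mol away from the computed -55.8 kcal/mol, inside the class's margin of 0.7 kcal/mol; on this step the class's rule is the closer of the two. B3LYP-D3(BJ)/def2-SVP puts this step's electronic reaction energy too high: on the same geometries ωB97M-V/def2-TZVP gives -52.2 kcal/mol.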